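Question: how does the step `CC(C)C[C:5](=[O:9])[N:6](C)[SiH:2](C)C>>CC(C)C/[C:5]([O:9][SiH:2](C)C)=[N:6]\C` run, from its bonds to its barrier?

Start with the left side. Si2 carries two methyl groups and a hydrogen, and it is bonded to N6. N6 also bears a methyl group and is bonded to the carbonyl carbon C5. C5 holds the double bond to O9 and an isobutyl group. On the right side, Si2 is bonded to O9, and N6 keeps its methyl group. Reading across, Si2-O9 forms and Si2-N6 breaks, while N6-C5 rises to a double bond and C5-O9 drops to a single bond.

The step drawn here, read from left to right, is a 1,3-shift of a silyl group from nitrogen to oxygen.

From the structures alone, the forecaster reasoned that silicon could bind nitrogen and oxygen at once. It pictured oxygen arriving at silicon while nitrogen was still attached, so it expected the change at Si2-O9 to run ahead of the change at Si2-N6. The transition state should lie roughly midway, and the forecaster judged it central. A single saddle point with no intermediate should carry the shift, and the forecaster concluded that the path would run in one stage. The forecaster reasoned that a stronger silicon-oxygen bond would make the shift facile, and it guessed a figure for the barrier on the high side of that picture.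

Now to the path itself. What follows is electronic energy at B3LYP-D3(BJ)/def2-SVP in the gas phase wherever nothing else is named, with each barrier counted from the minimum at the reactant end of the path. By bond order is meant the Wiberg bond order in the IAO basis, by charge the IAO charge.

Take the bonds Si2-O9 and Si2-N6. At 2% of the stretch of the path in which the bonds change the electronic energy at B3LYP-D3(BJ)/def2-SVP in the gas phase is 4.9 kcal/mol above the minimum at the reactant end of the path, with Si2-O9 at 2.51 Å (bond order 0.09), Si2-N6 at 1.83 Å (0.73).

Where does the transition state lie? The transition state lies at 47% of the stretch of the path in which the bonds change. The blind forecast that the transition state would be central holds: the two forming and breaking bonds have made 53% of their change in bond order at the transition state, on average: by that measure (under 40% early, over 60% late) it is central; where it lies on the way, in per cent of the stretch, is another measure.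

Do Si2-O9 and Si2-N6 change together or one after the other? The blind forecast that Si2-O9 would change before Si2-N6 along the path stays open: the calculation does not settle it.

Now the shape of the path. The forecast that the path would run in one stage holds: along the path the bonds change in one stage.

How high is the barrier? The calculation gives a barrier of 13.8 kcal/mol in electronic energy above the minimum at the reactant end of the path at ωB97M-V/def2-TZVP//B3LYP-D3(BJ)/def2-SVP in the gas phase. Beside it stands a barrier of 16.1 kcal/mol in electronic energy above the minimum at the reactant end of the path at B3LYP-D3(BJ)/def2-SVP in the gas phase. The blind forecast of 27.0 kcal/mol for the barrier in electronic energy above the minimum at the reactant end of the path at B3LYP-D3(BJ)/def2-SVP in the gas phase lies 10.9 kcal/mol over the calculated value.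

Beyond the transition state, the bonds to watch are again Si2-O9 and Si2-N6. At 76% of the stretch of the path in which the bonds change the electronic energy at B3LYP-D3(BJ)/def2-SVP in the gas phase is 11.4 kcal/mol above the minimum at the reactant end of the path, with Si2-O9 at 1.78 Å (bond order 0.63), Si2-N6 at 2.37 Å (0.19).

The point at 76% of that stretch is not the path's end: its energy stands 6.5 kcal/mol above the minimum at the product end of the path. The step comes with a 4.9 kcal/mol reaction energy in electronic energy between the minima at the two ends of the path at B3LYP-D3(BJ)/def2-SVP in the gas phase.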